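What sits at the reacting atoms of `c1cncc([C:5]2=[CH:1][CH2:7][C:9](=[O:6])[CH2:2]2)c1>>[O+:6]#[C-:9].c1cncc([C:5]([CH:1]=[CH2:7])=[CH2:2])c1`? C9 carries the carbonyl oxygen O6 and stands between two methylene groups, C7 and C2. On its other side C7 is joined to C1, a ring carbon with one hydrogen. C2 is joined to C5, which bears a pyridine ring, attached through a carbon separated from the ring nitrogen by one further carbon.

As drawn, from left to right, this step is a cheletropic loss of carbon monoxide from a cyclic ketone to a diene.

What is each molecule on the two sides? The reactant `[O:6]=[C:9]1[CH2:7][CH:1]=[C:5](c2cccnc2)[CH2:2]1` is a ketone with a five-membered ring. Its one ring double bond lies between C1 and C5. One product, `[C-:9]#[O+:6]`, is carbon monoxide, made up of C9 and O6, drawn with a formal positive charge on O6 and a formal negative charge on C9. The other product, `[CH2:7]=[CH:1][C:5](=[CH2:2])c1cccnc1`, is the diene, an open chain running C2, C5, C1, C7, with the pyridine ring on C5 and methylene ends at C2 and C7.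

Which bonds are gone, and which are new? C7-C9 breaks and C2-C9 breaks. C7-C1 rises to a double bond, and C5-C2 rises to a double bond. C1-C5 drops to a single bond. C9-O6, double in the ketone, is triple in carbon monoxide.

The comparison is of electronic energies in the gas phase; reaction energies are differences between the separate, relaxed molecules of the two sides; the geometries come from B3LYP-D3(BJ)/def2-SVP and stay the same at both levels. The reaction energy of this step is 25.2 kcal/mol at M06-2X/def2-TZVP, 26.1 kcal/mol at ωB97M-V/def2-TZVP, a shift of +0.9 kcal/mol. Within the class, over 454 counted steps, the median shift is +1.8 kcal/mol, with eight of ten between +1.0 kcal/mol and +2.6 kcal/mol; this step, one of those counted, lies under that span. Given a further step of the class, the reaction energy at ωB97M-V/def2-TZVP is estimated as the one at M06-2X/def2-TZVP plus 1.8 kcal/mol, allowing 0.8 kcal/mol (how far the span above reaches from its median); the margin is on the shift between the two levels alone, not on how accurate either level is. For this step the rule yields 25.2 kcal/mol plus 1.8 kcal/mol, that is 27.0 kcal/mol, where ωB97M-V/def2-TZVP gives 26.1 kcal/mol; the difference, 0.9 kcal/mol, is outside the margin.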